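I start with the drawing: `Clc1cccc([C:8]#[N+:4][O-:2])c1.N#C[C:3]#[C:5]C#N>>N#C[c:3]1[c:8](-c2cccc(Cl)c2)[n:4][o:2][c:5]1C#N`. C8 carries a chlorophenyl ring and is bound to N4, and N4 carries O2. C3 and C5 are the two ends of a triple bond. Each of them bears a cyano group. The two ends are alike, so I need not choose an orientation.

The step drawn here, read from left to right, is a 1,3-dipolar cycloaddition of a nitrile oxide to an alkyne.

Which bonds must form? C8-C3 and O2-C5. The new ring holds five atoms: C3, C8, N4, O2 and C5. I fix that and move on to the height of the climb.

The forecaster reasoned that the two cyano groups would pull density from the triple bond. It thought this pull would lower the empty orbital of the alkyne. It expected an alkyne to be somewhat less reactive than an alkene, and it judged that the cyano groups should offset this. It expected a barrier below that of an unactivated alkyne.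

Then the energy of the whole step. The forecaster reasoned that two pi bonds would be converted into two new bonds. It argued that the new ring would add further stabilization. It expected an exothermic step.

Now I need numbers, and I fix the convention. Here the level is ωB97M-V/def2-TZVP//B3LYP-D3(BJ)/def2-SVP in the gas phase, energies are told in electronic energy and a barrier is measured from the separated molecules, save where something else is named.

The saddle point sits at a barrier of 10.6 kcal/mol at ωB97M-V/def2-TZVP//B3LYP-D3(BJ)/def2-SVP in the gas phase, in electronic energy, above the separated molecules. On the height of the climb, the blind forecast of 12.0 kcal/mol for the barrier in electronic energy above the separated molecules at ωB97M-V/def2-TZVP//B3LYP-D3(BJ)/def2-SVP in the gas phase proved 1.4 kcal/mol too high, which counts as a hit.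

I go through the kinds of energy one at a time. Zero-point energy is my next stop, with a barrier of 10.9 kcal/mol at ωB97M-V/def2-TZVP//B3LYP-D3(BJ)/def2-SVP in the gas phase, in electronic energy with zero-point energy, above the separated molecules. Enthalpy comes next, with a barrier of 10.5 kcal/mol at ωB97M-V/def2-TZVP//B3LYP-D3(BJ)/def2-SVP in the gas phase, in enthalpy, above the separated molecules. Then I write down a barrier of 21.7 kcal/mol at ωB97M-V/def2-TZVP//B3LYP-D3(BJ)/def2-SVP in the gas phase, in free energy (harmonic, 1 atm), above the separated molecules. Treating the low modes separately gives a barrier of 22.6 kcal/mol at ωB97M-V/def2-TZVP//B3LYP-D3(BJ)/def2-SVP in the gas phase, in free energy (low modes after Grimme, 1 atm), above the separated molecules.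

The pressure of an atmosphere is one convention, and the standard state for a free energy of dissolved molecules is a concentration of a mole per litre. On that footing I note a barrier of 19.8 kcal/mol at ωB97M-V/def2-TZVP//B3LYP-D3(BJ)/def2-SVP in the gas phase, in free energy (harmonic, 1 M), above the separated molecules. The low-mode treatment then gives a barrier of 20.7 kcal/mol at ωB97M-V/def2-TZVP//B3LYP-D3(BJ)/def2-SVP in the gas phase, in free energy (low modes after Grimme, 1 M), above the separated molecules.

Now I keep the structures and change the method. One set of structures, the saddle point and the minima on both sides as optimised at B3LYP-D3(BJ)/def2-SVP, gives a barrier in electronic energy above the separated molecules in the gas phase of 8.4 kcal/mol at B3LYP-D3(BJ)/def2-SVP, 10.1 kcal/mol at B3LYP-D3(BJ)/def2-TZVP, 8.2 kcal/mol at PBE0-D3(BJ)/def2-SVP, 13.6 kcal/mol at ωB97X-D/def2-TZVP and 10.6 kcal/mol at ωB97M-V/def2-TZVP.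

I take the changes singly. Starting with the basis, from B3LYP-D3(BJ)/def2-SVP to B3LYP-D3(BJ)/def2-TZVP//B3LYP-D3(BJ)/def2-SVP the barrier, counted from the separated molecules, rises by 1.7 kcal/mol; both barriers are in electronic energy in the gas phase. Next, from B3LYP-D3(BJ)/def2-SVP to PBE0-D3(BJ)/def2-SVP//B3LYP-D3(BJ)/def2-SVP the barrier, counted from the separated molecules, moves by 0.2 kcal/mol: the two values count as about the same; both barriers are in electronic energy in the gas phase. Finally, from B3LYP-D3(BJ)/def2-SVP to ωB97X-D/def2-TZVP//B3LYP-D3(BJ)/def2-SVP the barrier, counted from the separated molecules, rises by 5.2 kcal/mol; both barriers are in electronic energy in the gas phase.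

Where does the step lead? The path closes with a -67.7 kcal/mol reaction energy at B3LYP-D3(BJ)/def2-SVP in the gas phase, in electronic energy, between the minima at the two ends of the path. I also record a -77.7 kcal/mol reaction energy at ωB97M-V/def2-TZVP//B3LYP-D3(BJ)/def2-SVP in the gas phase, in electronic energy, between the minima at the two ends of the path. The separated molecules give a -82.4 kcal/mol reaction energy at ωB97M-V/def2-TZVP//B3LYP-D3(BJ)/def2-SVP in the gas phase, in electronic energy, between the separate, relaxed molecules of the two sides. The blind forecast of -72.0 kcal/mol for the reaction energy in electronic energy between the separate, relaxed molecules of the two sides at ωB97M-V/def2-TZVP//B3LYP-D3(BJ)/def2-SVP in the gas phase proved 10.4 kcal/mol too high.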